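The groups on the reacting atoms can be read straight off the reaction as drawn, `COC(=O)[C@@:4]12[C@@H](OC)C[C@@H:8]([CH:2]=[CH:7]1)[O:9][C:5]2=O>>COC(=O)[C:4]1=[CH:7][CH:2]=[CH:8]C[C@@H]1OC.O=[C:5]=[O:9]`. As drawn, from left to right, this step is a retro-Diels-Alder loss of carbon dioxide from the bicyclic adduct of a 2-pyrone and an alkene. C4 carries a methyl ester group, and next to it stands a ring carbon bearing a methoxy group. C8 carries one hydrogen and is bonded to O9, to C2 and to a ring methylene group. C5 is a lactone carbonyl carbon, bonded to C4 and to O9, with its carbonyl oxygen as the remaining partner. C2 and C7 are the two carbons of the ring double bond, with C7 bonded to C4 and C2 bonded to C8. The reactant `COC(=O)[C@:4]12[CH:7]=[CH:2][C@H:8](C[C@@H]1OC)[O:9][C:5]2=O` is bicyclic: C4 and C8 are its bridgeheads, and three bridges of two atoms each run between them, namely C7 and C2, then C5 and O9, then the methoxy-bearing carbon and the methylene group. The product side holds two molecules. One is carbon dioxide, `O=[C:5]=[O:9]`, made up of C5, O9 and the carbonyl oxygen of C5. The other, `COC(=O)[C:4]1=[CH:7][CH:2]=[CH:8]C[C@@H]1OC`, is a six-membered carbon ring with two double bonds, and it has a methyl ester group and a methoxy group on neighbouring ring carbons. Two bonds break: C4-C5 and C8-O9. No pair of atoms that is apart in the reactant ends up bonded. C4-C7 rises to a double bond, C2-C8 rises to a double bond, C7-C2 drops to a single bond, and O9-C5 rises to a double bond. One set of geometries, optimised at B3LYP-D3(BJ)/def2-SVP, serves both levels; reaction energies are differences between the separate, relaxed molecules of the two sides; all energies are electronic energies in the gas phase. For this step the calculation gives a reaction energy of -15.8 kcal/mol at B3LYP/def2-SVP and of -8.5 kcal/mol at B3LYP-D3(BJ)/def2-SVP: the reaction energy shifts by +7.3 kcal/mol. Within the class, over 384 counted steps, the median shift is +6.2 kcal/mol and eight of ten fall between +5.5 kcal/mol and +7.2 kcal/mol; among those counted, this step lies over that span. For a further step in this class, the class's rule gives that step's reaction energy at B3LYP-D3(BJ)/def2-SVP as the one at B3LYP/def2-SVP plus 6.2 kcal/mol; 1.0 kcal/mol is the margin (how far that span reaches from its median); it is the shift's spread that the margin measures: how near either level comes to the true value is another matter. Applied to this step, the rule turns -15.8 kcal/mol into -9.6 kcal/mol (plus 6.2 kcal/mol); at B3LYP-D3(BJ)/def2-SVP the calculation gives -8.5 kcal/mol, 1.1 kcal/mol away, outside the margin.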